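Let us start with what hangs on the atoms that will react. Here is one reaction as drawn: `C[CH:1]=[N+:6]=[N-:8].C[Si](C)(C)OC[C:7]#[CH:9]>>C[Si](C)(C)OC[C:7]1=[CH:9][N:8]=[N:6][C@@H:1]1C`. On the diazo partner `C[CH:1]=[N+:6]=[N-:8]`, C1 carries a methyl group and a hydrogen. On the alkyne `[CH:9]#[C:7]CO[Si](C)(C)C`, C9 carries a hydrogen and C7 carries a methylene group, and that methylene bears the trimethylsiloxy group through its oxygen. The other reaction keeps the same diazo partner and swaps only that group: the alkyne is now `[CH:9]#[C:7]Cc1ccc(C(C)=O)cc1`, with a 4-acetylphenyl group on the methylene. The methylene stands between the changed group and C7, and neither group touches an atom that gains a bond. In both reactions C1-C7 and N8-C9 form, C1-N6 drops to a single bond, C7-C9 drops to a double bond, and a ring of five atoms closes.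

What should a change that far out do? The forecaster reasoned that the methylene would insulate each group from the triple bond. It reasoned that only a weak inductive pull would reach the alkyne. The forecaster assumed that a more electron-poor alkyne would react faster with a diazo compound. The oxygen of the trimethylsiloxy group should pull a little harder than the aryl ring of the other group. The forecaster also thought that the flat acetylphenyl ring might bind the diazo partner a bit more strongly in the complex, and that this would add slightly to its barrier. The forecaster concluded that the trimethylsiloxy member should be marginally easier, and that the two barriers should come out about the same.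

Unless something else is named, barriers are counted from the complex of the two partners and given in electronic energy, in the gas phase, at ωB97M-V/def2-TZVP//B3LYP-D3(BJ)/def2-SVP. The blind forecast that the two barriers would come out about the same does not hold: the barrier in electronic energy above the complex of the two partners at ωB97M-V/def2-TZVP//B3LYP-D3(BJ)/def2-SVP in the gas phase for the trimethylsiloxy member, 17.9 kcal/mol, is lower than that for the 4-acetylphenyl member, 19.3 kcal/mol. On the size of the gap, the blind forecast of 0.6 kcal/mol for the gap between the two barriers in electronic energy above the complex of the two partners at ωB97M-V/def2-TZVP//B3LYP-D3(BJ)/def2-SVP in the gas phase came out 0.8 kcal/mol too small. Written as one difference, the barrier in electronic energy above the complex of the two partners at ωB97M-V/def2-TZVP//B3LYP-D3(BJ)/def2-SVP in the gas phase of the 4-acetylphenyl member lies 1.4 kcal/mol above that of the trimethylsiloxy member.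

Now we go to the saddle points and take the forming bonds one at a time. The changed group hangs on the methylene at C7. The next bond to ask about is C1-C7. The trimethylsiloxy member shows C1-C7 at 2.25 Å and N8-C9 at 2.35 Å at the transition state of the trimethylsiloxy member. The 4-acetylphenyl member shows C1-C7 at 2.27 Å and N8-C9 at 2.31 Å at the transition state of the 4-acetylphenyl member. For what comes now, the bond orders are of Wiberg's kind, in the IAO basis, at B3LYP-D3(BJ)/def2-SVP. Against that scale, the two members are about the same in the C1-C7 distance, the share of its change in bond order that C1-C7 has made and the share of its change in bond order that N8-C9 has made, all at the transition state. At N8-C9, the bond at the terminal alkyne carbon, N8-C9 at the transition state of the trimethylsiloxy member, 2.35 Å, is longer than that bond at the transition state of the 4-acetylphenyl member, 2.31 Å. How far along the path do these saddle points stand? The transition state is early in both members.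

Beyond the saddle point lies the ring, `C[C@H]1N=NC=C1CO[Si](C)(C)C` for the trimethylsiloxy member and `CC(=O)c1ccc(CC2=CN=N[C@H]2C)cc1` for the 4-acetylphenyl member. For the end of the step, the reaction energy in electronic energy between the minima at the two ends of the path at ωB97M-V/def2-TZVP//B3LYP-D3(BJ)/def2-SVP in the gas phase for the trimethylsiloxy member, -55.3 kcal/mol, is lower than that for the 4-acetylphenyl member, -54.0 kcal/mol.

One more pair of barriers remains for us to write on the board. The trimethylsiloxy member has a barrier for the trimethylsiloxy member of 16.1 kcal/mol in electronic energy above the complex of the two partners at B3LYP-D3(BJ)/def2-SVP in the gas phase. The 4-acetylphenyl member has a barrier for the 4-acetylphenyl member of 17.1 kcal/mol in electronic energy above the complex of the two partners at B3LYP-D3(BJ)/def2-SVP in the gas phase.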